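Which bonds have to change? The reactant is the same in both channels, `N#Cc1ccoc1`: a five-membered ring with one oxygen atom and a cyano group on a ring carbon. In channel 1, written out as `N#Cc1co[cH:8][cH:5]1>>N#CC1=C[O+]=[C-:8][CH2:5]1`, H8 sits on C8 in the reactant and on the neighbouring ring carbon C5 in the product. C8-H8 breaks and C5-H8 forms. The product `N#CC1=C[O+]=[C-:8][CH2:5]1` is drawn with a formal negative charge on C8 and a formal positive charge on the ring oxygen. In channel 2, written out as `c1c[c:9]([C:7]#[N:4])co1>>c1c[c:9]([N+:4]#[C-:7])co1`, the ring hydrogens stay where they are and the cyano group is turned round. C7-C9 breaks and N4-C9 forms, and the product `[C-:7]#[N+:4][c:9]1ccoc1` is drawn with N4 positive and C7 negative.

Two bonds change hands in each channel. What has to be known next? How long the changing bonds are at each saddle point, how far they have come there, and how high each barrier is.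

Take the geometry of channel 1. The reacting atoms H8, C5 and C8 form a ring of three atoms at the transition state, and the optimised saddle point shows C5-H8 at 1.28 Å and C8-H8 at 1.35 Å at the transition state of channel 1. For channel 2 the corresponding structure has N4-C9 at 1.80 Å and C7-C9 at 1.59 Å at the transition state of channel 2.

Lengths of unlike bonds are hard to set against one another. A common measure is needed: bond orders are Wiberg bond orders in the IAO basis, at B3LYP-D3(BJ)/def2-SVP on the data set's geometries. On that measure, the two forming and breaking bonds have made 55% of their change in bond order on average at the transition state of channel 1, and the transition state of channel 1 is central. For the other saddle point, the two forming and breaking bonds have made 34% of their change in bond order on average at the transition state of channel 2, and the transition state of channel 2 is early. Do the two bonds of each channel change evenly? On this point the synchronicity at the transition state of channel 1, 0.96, and that at the transition state of channel 2, 0.93, are about the same.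

Now the energies, which need a convention before any value is named: energies are given in electronic energy at ωB97X-D3/def2-TZVP in the gas phase, unless something else is named, and a barrier is counted from the reactant as the data set optimised it. The energies at ωB97X-D3/def2-TZVP are those of the data set of Grambow, Pattanaik and Green; the set checked for each saddle point that the motion of the imaginary mode fits the bonds that change and reports no path followed down from any of them; bond orders, charges and any energy named at B3LYP-D3(BJ)/def2-SVP are ours, on the data set's geometries. How much does each product side demand? The calculation finds that the reaction energy in electronic energy at ωB97X-D3/def2-TZVP in the gas phase (between the two sides as the data set optimised them) on channel 2, 22.9 kcal/mol, is lower than that on channel 1, 59.3 kcal/mol. How high are the two barriers? Here going from channel 1 to channel 2 lowers the barrier in electronic energy at ωB97X-D3/def2-TZVP in the gas phase (above the reactant as the data set optimised it) by 9.4 kcal/mol, from 70.9 kcal/mol to 61.5 kcal/mol. The verdict of the computed barriers is that channel 2 has the lower barrier of the two channels told here.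

Does the share of bond change made at the transition state go along with the barrier here? In this pair the lower barrier in electronic energy at ωB97X-D3/def2-TZVP in the gas phase goes with the smaller mean share of their change in bond order that the two forming and breaking bonds have made at the transition state.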